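In `Cl[C:5]#[N+:2][O-:9].COC(=O)[C:1](CO)=[CH2:8]>>COC(=O)[C@@:1]1(CO)[C:5](Cl)=[N:2][O:9][CH2:8]1` a chlorine sits on C5, a methyl ester group and a hydroxymethyl group share C1, and C8 carries two hydrogens and nothing else. As drawn, from left to right, this step is a 1,3-dipolar cycloaddition of a nitrile oxide to an alkene.

What is each molecule? `[O-:9][N+:2]#[C:5]Cl` is the nitrile oxide, a chain of C5, N2 and O9 with chlorine as the one substituent, attached at C5. A triple bond joins C5 to N2, and a single bond joins N2 to O9. N2 carries a positive formal charge and O9 a negative one. `[CH2:8]=[C:1](CO)C(=O)OC` is the alkene, with a double bond between C1 and C8. C8 is its methylene end. The carbonyl carbon of the ester group is bonded directly to C1, and the hydroxyl oxygen stands on the methylene carbon of the hydroxymethyl group, which is also bonded to C1.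

Which atoms of the two molecules join? Two bonds form. C5-C1 is a new bond between the carbon of the nitrile oxide and the substituted alkene carbon. O9-C8 is a new bond between the oxygen and the methylene end.

What becomes of the multiple bonds? C5-N2 drops to a double bond. C1-C8 drops to a single bond.

What is new in `COC(=O)[C@:1]1(CO)[CH2:8][O:9][N:2]=[C:5]1Cl`? A five-membered ring closes, made up of C1, C5, N2, O9 and C8. C1 now bears four carbon substituents and is drawn with one configuration. C5 keeps its chlorine, and the formal charges on N2 and O9 are gone.

On geometries from B3LYP-D3(BJ)/def2-SVP throughout: electronic energies in the gas phase, with barriers from the complex of the two partners. From the separated molecules this step's barrier at B3LYP-D3(BJ)/def2-SVP reads 1.4 kcal/mol; they first bind to a complex 8.2 kcal/mol below them, and from that complex the barriers here are counted. Keep basis-set superposition in mind: with a double-zeta basis, partners that sit close use each other's basis functions, so the complex and the saddle point both come out a few kcal/mol too low relative to the separated molecules.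

Between B3LYP-D3(BJ)/def2-SVP and B3LYP-D3(BJ)/def2-TZVP this step's barrier moves by +1.3 kcal/mol: from 9.6 kcal/mol to 10.9 kcal/mol. For that change the class's median is +0.7 kcal/mol over 1,474 steps computed alike; eight of ten lie between +0.1 kcal/mol and +1.2 kcal/mol; this step lies over the upper end of that span. For a next step of this class computed alike: add the class's median to the barrier at B3LYP-D3(BJ)/def2-SVP and allow for 0.6 kcal/mol: in eight of ten or more of these steps the sum lay that near the barrier at B3LYP-D3(BJ)/def2-TZVP. On this step itself 9.6 kcal/mol with the median added gives 10.3 kcal/mol, 0.6 kcal/mol from the 10.9 kcal/mol at B3LYP-D3(BJ)/def2-TZVP: within that allowance; the allowance is the longer of the span's two sides, so a step beyond the span's nearer end can still lie within the allowance; with nothing added the two barriers lie 1.3 kcal/mol apart; this step is itself among the 1,474 steps counted.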